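`C=C/[CH:4]=[C:7](C(C)C)\[CH:3]=[CH:9]/[CH3:1]`

Read from the structures as drawn, the chain C1, C9, C3, C7, C4 carries H1 on its methyl end C1, an isopropyl group on the inner carbon C7 and a vinyl group on its other end C4. Its double bonds are C9-C3 and C7-C4. The step under discussion is `C=C/[CH:4]=[C:7](C(C)C)\[CH:3]=[CH:9]/[CH3:1]>>C=C[CH2:4]/[C:7](C(C)C)=[CH:3]\[CH:9]=[CH2:1]`. H1 leaves C1 and arrives at C4, so the H1-C1 bond breaks and the H1-C4 bond forms. C1-C9 and C3-C7 rise to double bonds, whereas C9-C3 and C7-C4 drop to single bonds.

As drawn, from left to right, this step is a [1,5]-sigmatropic hydrogen shift.

The forecaster expected the isopropyl group on C7 to raise the barrier. It expected the vinyl group on C4 to lower the barrier by stabilising radical-like character at C4. It judged that the two effects would roughly cancel. It concluded that the barrier would be an ordinary one for a hydrogen shift of this kind. The forecaster expected an uphill step. It reasoned that losing the full conjugation of the triene would cost energy. It reasoned that trading a more substituted internal double bond for a terminal one would add to that cost. It thought that the conjugated diene kept in the product would limit the penalty.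

How high the saddle point lies is the first question for the calculation. Unless something else is named, barriers are counted from the reactant at its lowest located minimum and given in electronic energy, in the gas phase, at ωB97M-V/def2-TZVP//B3LYP-D3(BJ)/def2-SVP. For this step the calculation finds a barrier that comes to 42.2 kcal/mol in electronic energy above the reactant at its lowest located minimum at ωB97M-V/def2-TZVP//B3LYP-D3(BJ)/def2-SVP in the gas phase. The blind forecast of 34.0 kcal/mol for the barrier in electronic energy above the reactant at its lowest located minimum at ωB97M-V/def2-TZVP//B3LYP-D3(BJ)/def2-SVP in the gas phase proved 8.2 kcal/mol too low.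

The kind of energy comes next. Zero-point energy is the vibrational energy that a molecule keeps even in its lowest vibrational state. With that term included, the calculation arrives at a barrier that comes to 39.2 kcal/mol in electronic energy with zero-point energy above the reactant at its lowest located minimum at ωB97M-V/def2-TZVP//B3LYP-D3(BJ)/def2-SVP in the gas phase. Enthalpy comes next, with a barrier that comes to 38.5 kcal/mol in enthalpy above the reactant at its lowest located minimum at ωB97M-V/def2-TZVP//B3LYP-D3(BJ)/def2-SVP in the gas phase. The harmonic treatment of free energy brings a barrier that comes to 40.4 kcal/mol in free energy (harmonic, 1 atm) above the reactant at its lowest located minimum at ωB97M-V/def2-TZVP//B3LYP-D3(BJ)/def2-SVP in the gas phase. The treatment of low modes after Grimme leaves a barrier that comes to 40.1 kcal/mol in free energy (low modes after Grimme, 1 atm) above the reactant at its lowest located minimum at ωB97M-V/def2-TZVP//B3LYP-D3(BJ)/def2-SVP in the gas phase. The standard state is the remaining choice: the harmonic treatment gives a barrier that comes to 40.4 kcal/mol in free energy (harmonic, 1 M) above the reactant at its lowest located minimum at ωB97M-V/def2-TZVP//B3LYP-D3(BJ)/def2-SVP in the gas phase, and the treatment of low modes gives a barrier that comes to 40.1 kcal/mol in free energy (low modes after Grimme, 1 M) above the reactant at its lowest located minimum at ωB97M-V/def2-TZVP//B3LYP-D3(BJ)/def2-SVP in the gas phase.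

What remains is the starting point of the count. Taking the zero where the path itself begins gives a barrier that comes to 37.4 kcal/mol in electronic energy above the minimum at the reactant end of the path at ωB97M-V/def2-TZVP//B3LYP-D3(BJ)/def2-SVP in the gas phase.

The final question is where the step leads. The path closes with a 1.7 kcal/mol reaction energy in electronic energy between the minima at the two ends of the path at ωB97M-V/def2-TZVP//B3LYP-D3(BJ)/def2-SVP in the gas phase. The same path also carries a 3.0 kcal/mol reaction energy in electronic energy between the minima at the two ends of the path at B3LYP-D3(BJ)/def2-SVP in the gas phase. The step carries a 4.4 kcal/mol reaction energy in electronic energy between the reactant and the product, each at its lowest located minimum at ωB97M-V/def2-TZVP//B3LYP-D3(BJ)/def2-SVP in the gas phase. The blind forecast of 6.0 kcal/mol for the reaction energy in electronic energy between the reactant and the product, each at its lowest located minimum at ωB97M-V/def2-TZVP//B3LYP-D3(BJ)/def2-SVP in the gas phase proved 1.6 kcal/mol too high, which counts as a hit.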